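Which bonds change between the named atoms in the step `[CH3:4][OH:5].c1ccc(/[CH:1]=[N:3]/c2ncco2)cc1>>[CH2:4]=[O:5].c1ccc([CH2:1][NH:3]c2ncco2)cc1`, and what barrier does the calculation give for it?

The step drawn here, read from left to right, is an uncatalysed transfer of two hydrogens from an alcohol to an imine.

The imine `[CH:1](=[N:3]\c1ncco1)/c1ccccc1` has C1 as its carbon end: C1 bears a phenyl ring and one hydrogen, and a double bond joins it to N3. N3 bears a five-membered oxazole ring, bonded through the ring carbon that stands between the ring oxygen and the ring nitrogen. N3 carries no hydrogen as drawn. The double bond is drawn with the phenyl ring and the oxazole ring on opposite sides. The alcohol `[CH3:4][OH:5]` is methanol: C4 bears three hydrogens, H4 among them, and O5 bears H5 as its one hydrogen.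

H4 passes from C4 to C1: H4-C4 breaks and H4-C1 forms. H5 passes from O5 to N3: O5-H5 breaks and H5-N3 forms. C4 and O5, the atoms that give up hydrogen, are bonded to each other; C1 and N3, the atoms that take it up, are bonded to each other. C4-O5 rises to a double bond. The product `[CH2:4]=[O:5]` is formaldehyde, with two hydrogens left on C4. C1-N3 drops to a single bond. The product `c1ccc([CH2:1][NH:3]c2ncco2)cc1` is a secondary amine: C1 bears two hydrogens, the former H4 among them, and the phenyl ring, and N3 bears the former H5, C1 and the oxazole ring.

All barriers rest on electronic energies from B3LYP-D3(BJ)/def2-SVP; as its zero a barrier has the separated molecules; every structure stays as optimised in the gas phase; a solvent model changes the energy alone. This step has a barrier of 22.4 kcal/mol in the gas phase and one of 24.4 kcal/mol in a conductor-like polarizable continuum model of acetonitrile, and the shift is +2.0 kcal/mol. Across the 167 steps counted in this class, the median shift of the barrier is +1.3 kcal/mol; eight of ten lie between +0.6 kcal/mol and +1.9 kcal/mol; this step, itself counted, lies above that span. For a further step that belongs to this class, the barrier in the gas phase plus 1.3 kcal/mol serves as the estimate of the one in the conductor-like model of acetonitrile; the margin on that is 0.7 kcal/mol, the span's greatest distance from the median; the margin tells how well the one medium's barrier can stand in for the other's, nothing on the continuum model's accuracy; at 0.7 kcal/mol the margin is over half of the median's 1.3 kcal/mol: the rule says which way the barrier shifts rather than how far. Taking this step as the case, 22.4 kcal/mol plus 1.3 kcal/mol is 23.7 kcal/mol; the calculation in the conductor-like model of acetonitrile gives 24.4 kcal/mol, a distance of 0.7 kcal/mol, inside the margin; with nothing added the gap would be 2.0 kcal/mol; the margin goes by the span's longer side, so a step past the end that lies nearer the median may still be inside it. With the geometries unchanged, a better level, ωB97M-V/def2-TZVP, gives this step a gas-phase barrier of 30.7 kcal/mol.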